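`[H]/N=[C:3]([C:4](=O)O)/[CH:6]=[CH:1]\[CH3:8]`

Let me list the bonds. C4-H8 forms. C8-H8 breaks. C4-C3 breaks. That is the whole list of bonds made and broken, and I keep it in front of me.

Now the structures. The reactant is `[H]/N=[C:3]([C:4](=O)O)/[CH:6]=[CH:1]\[CH3:8]`. C3 is the imine carbon. It carries the carboxylic acid group through C4, and it carries the chain C6, C1, C8. C8 is the methyl end of that chain, and H8 is one of its hydrogens. The products are `N=[C:3]=[CH:6][CH:1]=[CH2:8]` and `O=[CH:4]O`. I read the second product as the acid group leaving with the former H8 on C4. The remaining chain changes as well. C8-C1 rises to a double bond. C6-C1 drops to a single bond. C3-C6 rises to a double bond. I trace the reacting atoms: C4, C3, C6, C1, C8, H8, and back to C4. The reacting atoms form a ring of six at the transition state.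

What is open? Where on the path does the transition state lie? How do the two bonds to H8 compare there? How high is the barrier? Does the path run in one stage or in several?

I fix my conventions, once. For bond orders, the bond orders are of Wiberg's kind, in the IAO basis and the charges are IAO charges. For energies, the level is B3LYP-D3(BJ)/def2-SVP in the gas phase and the energies are given in electronic energy, unless something else is named; a barrier is counted from the minimum at the reactant end of the path.

I start at the reactant end and look at the distance from H8 to C4, and at the bond that holds the acid group on C3. In the calculation, at 4% of the stretch of the path in which the bonds change the electronic energy at B3LYP-D3(BJ)/def2-SVP in the gas phase is 16.4 kcal/mol above the minimum at the reactant end of the path, with C4-H8 at 2.10 Å (bond order 0.02), C8-H8 at 1.10 Å (0.92), C4-C3 at 1.72 Å (0.82).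

Next I ask for the saddle point itself. On its place, the transition state lies at 60% of the stretch of the path in which the bonds change. By another measure, judged by how far the bond changes have come, the transition state is central. Now the hydrogen, which sits between two carbons. On that pair, C8-H8 and C4-H8 are about equally far along at the transition state.

I want markers for the three bonds on my list. For the new bond, C4-H8 reaches half of its change at 59% of the stretch of the path in which the bonds change. For the old bond to hydrogen, C8-H8 reaches half of its change at 58% of that stretch. For the carbon-carbon bond, C4-C3 reaches half of its change at 49% of that stretch.

Now I move past the saddle point. There I look at where H8 has ended up, and at what still links C4 to C3. The computed path says that at 74% of the stretch of the path in which the bonds change the electronic energy at B3LYP-D3(BJ)/def2-SVP in the gas phase is 54.8 kcal/mol above the minimum at the reactant end of the path, with C4-H8 at 1.14 Å (bond order 0.75), C8-H8 at 1.68 Å (0.14), C4-C3 at 2.25 Å (0.13).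

One question on shape remains. As for stages, the path has a single stage.

Now the height. The optimised saddle point stands for a barrier of 62.1 kcal/mol in electronic energy above the minimum at the reactant end of the path at B3LYP-D3(BJ)/def2-SVP in the gas phase. On the same geometries the second level yields a barrier of 68.2 kcal/mol in electronic energy above the minimum at the reactant end of the path at ωB97M-V/def2-TZVP//B3LYP-D3(BJ)/def2-SVP in the gas phase.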